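What did the forecaster have in front of it? It saw the structures, the bonds that change, the level, the medium and the question. It saw no number from the calculation. I start from the same place, with the step as drawn: `COc1ccc([C:9]#[N+:5][CH2-:3])cc1.c1coc([C:4]#[CH:7])n1>>COc1ccc([C:9]2=[N:5][CH2:3][CH:7]=[C:4]2c2ncco2)cc1`.

The step drawn here, read from left to right, is a 1,3-dipolar cycloaddition of a nitrile ylide to an alkyne.

Partner A is `[CH2-:3][N+:5]#[C:9]c1ccc(OC)cc1`, which bears C3, N5 and C9, and partner B is `[CH:7]#[C:4]c1ncco1`, which bears C4 and C7.

I read the atoms off one by one. In partner A, C3 is a methylene end with a negative formal charge. N5 stands in the middle with a positive formal charge. C9 is the other end, and it carries a benzene ring with a methoxy group in the para position. In partner B, a triple bond joins C4 and C7. C7 is the terminal carbon and carries a hydrogen. C4 is the internal carbon and carries an oxazole ring. Two bonds form: C9-C4 and C3-C7. The product holds a new five-membered ring.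

Now I follow the forecaster. It reasoned that the methoxy group would push electron density into the dipole. It thought the oxazole ring would lower the empty orbital of the alkyne. The forecaster concluded that the main interaction should run from the filled orbital of the dipole to the empty orbital of the alkyne. The forecaster expected the largest filled-orbital coefficient on C3, and was probably mistaken, since in a nitrile ylide of this kind that coefficient usually lies on the nitrile carbon, C9. It expected the largest empty-orbital coefficient on C7. From this the forecaster inferred that C3-C7 should be the shorter bond at the saddle point. On the same doubtful premise, it judged C9 to be the weaker end of the dipole, and it expected C9-C4 to stay long. The forecaster reasoned that two new carbon-carbon bonds and a conjugated ring should release a great deal of energy. It concluded that the saddle point should come early. The forecaster judged the barrier above the complex of the two partners from the high reactivity it assumed for the dipole.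

Now I turn to the calculation. I settle the questions in a fixed sequence: shape of the path, lengths, bond orders, charge, energies.

The path runs in one stage.

I take C9-C4 now. The calculation closes the ring with C9-C4 at 1.50 Å at the product end of the path. The optimised saddle point has C9-C4 at 2.57 Å at the transition state. The forecast of 2.60 Å for C9-C4 turned out 0.03 Å too long, which counts as a hit.

The other new bond is next. The ring closes on this side with C3-C7 at 1.49 Å at the product end of the path. The saddle point then shows C3-C7 at 2.41 Å at the transition state. The forecast of 2.22 Å for C3-C7 turned out 0.19 Å too short.

Lengths are done, and I need a measure of bonding. The charges are IAO charges and the bond orders are of Wiberg's kind, in the IAO basis, at B3LYP-D3(BJ)/def2-SVP. How far have the new bonds come? The saddle point carries a bond order of 0.15 for C9-C4 at the transition state and a bond order of 0.23 for C3-C7. I check the bonds inside the partners as well, and I find a bond order of 2.59 for C4-C7 and a bond order of 1.45 for C3-N5. C9-C4 has made 14% of its change in bond order, and C3-C7 has made 22% of its change in bond order. The two forming bonds have made 18% of their change in bond order on average. The blind forecast that the transition state would be early holds: the saddle point is early.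

Charge comes next. Partner A has given up 0.17 e of charge at the transition state, and partner B has taken up 0.17 e of charge at the transition state. I follow one end of the dipole along the path. I find C9 with a charge of -0.08 e at the reactant end of the path, and then C9 with a charge of 0.04 e at the transition state. For the methylene end I find C3 with a charge of -0.29 e at the reactant end of the path, and then C3 with a charge of -0.25 e at the transition state.

Energies remain, and I fix their convention now. Unless the sentence names something else, read every energy as electronic energy at ωB97M-V/def2-TZVP on geometries from B3LYP-D3(BJ)/def2-SVP in the gas phase and every barrier as measured from the complex of the two partners. What does it cost to bring the partners into shape? The electronic distortion energy of partner A at B3LYP-D3(BJ)/def2-SVP in the gas phase, 9.1 kcal/mol, is larger than that of partner B, 5.7 kcal/mol. Against that cost stands an electronic interaction energy of -14.0 kcal/mol between the two distorted partners at the transition state at B3LYP-D3(BJ)/def2-SVP in the gas phase. For the step as a whole, the calculation gives a reaction energy of -91.8 kcal/mol at ωB97M-V/def2-TZVP//B3LYP-D3(BJ)/def2-SVP in the gas phase, in electronic energy, between the minima at the two ends of the path.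

The barrier is the final question. Level after level on the same structures (the saddle point and the minima on both sides, from B3LYP-D3(BJ)/def2-SVP), the barrier in electronic energy above the complex of the two partners in the gas phase reads 8.0 kcal/mol at B3LYP-D3(BJ)/def2-SVP, 5.4 kcal/mol at B3LYP/6-31G(d), 6.8 kcal/mol at B3LYP-D3(BJ)/6-31G(d), 8.4 kcal/mol at M06-2X/6-31G(d) and 9.2 kcal/mol at ωB97M-V/def2-TZVP. The blind forecast of 9.5 kcal/mol for the barrier in electronic energy above the complex of the two partners at ωB97M-V/def2-TZVP//B3LYP-D3(BJ)/def2-SVP in the gas phase turned out 0.3 kcal/mol too high, which counts as a hit.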